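`O=C(C(F)(F)F)[C:5]1=[CH:3][CH2:1][CH2:4]1`

A trifluoroacetyl group, a ketone carbonyl carrying a trifluoromethyl group, stands on C5, one of the two alkene carbons of a four-membered carbon ring: `O=C(C(F)(F)F)[C:5]1=[CH:3][CH2:1][CH2:4]1>>O=C(C(F)(F)F)[C:5]([CH:3]=[CH2:1])=[CH2:4]`.

The step drawn here, read from left to right, is an electrocyclic ring opening of a cyclobutene.

How is the ring built? C5 is double-bonded to C3, C3 is singly bonded to C1, C1 is singly bonded to C4, and C4 is singly bonded to C5. These four ring carbons are the reacting atoms.

What does each reacting atom carry? C3 bears one hydrogen, and C1 and C4 are methylene carbons with two hydrogens each. C5 bears no hydrogen; its substituent is the carbonyl carbon of the trifluoroacetyl group. As drawn, a single bond separates the carbonyl double bond from the ring double bond. The three fluorine atoms stand on the carbon at the far side of the carbonyl group, and the bonds of this group stay as they are in the drawing of the product.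

Which bond breaks? The ring bond between the two methylene carbons: C1-C4 breaks, and the ring opens there. No new sigma bond appears anywhere in the step.

Which bonds change their order? C3-C5 drops to a single bond. C1-C3 rises to a double bond, and C5-C4 rises to a double bond.

What is new in the product, `[CH2:1]=[CH:3][C:5](=[CH2:4])C(=O)C(F)(F)F`? It is an open-chain diene with no ring, with methylene ends at C1 and C4 and the trifluoroacetyl group on C5.

Counted from the reactant at its lowest located minimum: electronic energies, gas phase, geometries from B3LYP-D3(BJ)/def2-SVP throughout.

Between B3LYP-D3(BJ)/def2-SVP and B3LYP-D3(BJ)/def2-TZVP this step's barrier moves by -1.9 kcal/mol: from 34.1 kcal/mol to 32.2 kcal/mol.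

The class's own record, 208 steps computed alike: a median move of -2.1 kcal/mol, eight of ten from -2.4 kcal/mol to -1.6 kcal/mol: this step lies inside that span.

In eight of ten or more of these steps the class's median, added to the barrier at B3LYP-D3(BJ)/def2-SVP, gave the barrier at B3LYP-D3(BJ)/def2-TZVP to within 0.5 kcal/mol: on a next step of the class computed alike allow for that much.

For this step the sum is 32.0 kcal/mol and the barrier at B3LYP-D3(BJ)/def2-TZVP 32.2 kcal/mol: 0.2 kcal/mol apart, within the allowance.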